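`C/[N+:2]([O-:3])=[CH:8]/C1CC1.FC(F)[C:1]#[CH:6]>>C[N:2]1[O:3][CH:6]=[C:1](C(F)F)[C@@H:8]1C1CC1`

`C=C/[CH:8]=[N+:2](/C)[O-:3].FC(F)[C:1]#[CH:6]>>C=C[C@H:8]1[N:2](C)[O:3][CH:6]=[C:1]1C(F)F`

As drawn, from left to right, either reaction is a 1,3-dipolar cycloaddition of a nitrone to an alkyne.

Same in both members: the alkyne and the nitrone core. The alkyne is terminal: C6 carries a hydrogen, C1 carries a difluoromethyl group. In the nitrone, N2 has a formal plus charge and a methyl group, O3 sits on N2 with a formal minus charge, and C8 is double-bonded to N2 and carries one hydrogen. The cyclopropyl member and the vinyl member make the same two new bonds: C8-C1 forms and O3-C6 forms. As drawn, no bond breaks. C8-N2 drops to a single bond, and the C1-C6 triple bond drops to a double bond. The one changed group sits directly on C8, a reacting atom at one end of a new bond. The cyclopropyl member has a cyclopropyl group there, a three-carbon ring joined through one ring carbon. The vinyl member has a vinyl group there, a two-carbon unit with its own carbon-carbon double bond, which stays as it is in the product. Each product is a neutral five-membered ring of N2, O3, C6, C1 and C8, with a double bond between C1 and C6. The methyl group stays on N2, the difluoromethyl group on C1, and the changed group on C8, now a stereocentre bearing one hydrogen.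

Which barrier is the lower is said only for gaps over 1.0 kcal/mol; a barrier means, for both members, the height above the separated molecules; one set of geometries, from B3LYP-D3(BJ)/def2-SVP, serves both levels; electronic energy and the gas phase apply to every barrier here. At B3LYP-D3(BJ)/def2-SVP, the cyclopropyl member has a barrier of 2.8 kcal/mol and the vinyl member one of 5.7 kcal/mol; between the two lies a gap of 2.9 kcal/mol, the cyclopropyl member being the lower. The cyclopropyl member's barrier stands at 8.0 kcal/mol and the vinyl member's at 9.5 kcal/mol at ωB97M-V/def2-TZVP: the two lie 1.5 kcal/mol apart, and the cyclopropyl member has the lower barrier. The change from B3LYP-D3(BJ)/def2-SVP to ωB97M-V/def2-TZVP moves the cyclopropyl member's barrier by +5.2 kcal/mol and the vinyl member's by +3.8 kcal/mol; the vinyl member's barrier less the cyclopropyl member's makes a gap of +2.9 kcal/mol before the change and of +1.5 kcal/mol after, a move of 1.4 kcal/mol. Taking the counted pairs of the class together, 326 pairs of 329 reactions, the sizes of the moves have these medians: 4.8 kcal/mol for a barrier, 0.5 kcal/mol for a gap; for eight of ten gaps the move is 0.9 kcal/mol or less; where the gap is called at B3LYP-D3(BJ)/def2-SVP, in 221 pairs, the order holds at ωB97M-V/def2-TZVP in 181, turns in 1 and is too close to call in 39; the count takes in this pair too. With a further pair of the class in view, the gap at B3LYP-D3(BJ)/def2-SVP carries over to ωB97M-V/def2-TZVP as it is, within 0.9 kcal/mol in eight cases of ten; the barriers themselves move at least twice as far: 4.8 kcal/mol in the median against 0.5 kcal/mol; how true either level is lies outside these numbers. This pair's own move of the gap, 1.4 kcal/mol, lies beyond the 0.9 kcal/mol that covers eight cases of ten; and the order stands: the lower barrier is the cyclopropyl member's at B3LYP-D3(BJ)/def2-SVP and at ωB97M-V/def2-TZVP.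

How often such an estimate holds was counted on some computed cases of the class; for further cases it may hold less often.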